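`CC(=O)[C:4]#[N+:2][N-:1]C.Fc1cc(F)cc([C:9]#[N:7])c1`

Two bonds have to be made, C4-N7 and N1-C9, and none has to be broken, in `CC(=O)[C:4]#[N+:2][N-:1]C.Fc1cc(F)cc([C:9]#[N:7])c1>>CC(=O)[c:4]1[n:2][n:1](C)[c:9](-c2cc(F)cc(F)c2)[n:7]1`.

The step drawn here, read from left to right, is a 1,3-dipolar cycloaddition of a nitrile imine to a nitrile.

Which atoms does each molecule bring? The nitrile imine `C[N-:1][N+:2]#[C:4]C(C)=O` brings the chain C4, N2, N1, with a triple bond between C4 and N2, a formal positive charge on N2 and a formal negative charge on N1. The nitrile `[N:7]#[C:9]c1cc(F)cc(F)c1` brings the triple bond between N7 and C9.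

What sits at these atoms? C4 carries an acetyl group and N1 carries a methyl group. C9 carries a benzene ring with two fluorine atoms, each meta to the cyano group. N7 is the terminal atom of that cyano group and has no substituent.

Which end meets which? The carbon end of the chain, C4, pairs with the nitrile nitrogen N7. The nitrogen end of the chain, N1, pairs with the nitrile carbon C9.

What is new in the product? The product `CC(=O)[c:4]1[n:7][c:9](-c2cc(F)cc(F)c2)[n:1](C)[n:2]1` is a triazole, a ring of five members with three nitrogen atoms and two carbon atoms. In it, C4 bears the acetyl group, N2 and N7, while N1 bears the methyl group, N2 and C9. C9 bears the difluorophenyl ring, N1 and N7. The formal charges of the nitrile imine are gone.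

Gas phase, electronic energies, barriers from the separated molecules; the geometries come from B3LYP-D3(BJ)/def2-SVP.

From B3LYP-D3(BJ)/def2-SVP to ωB97M-V/def2-TZVP this step's barrier goes from 2.0 kcal/mol to 6.9 kcal/mol: by +4.9 kcal/mol. Its class, 39 steps computed alike, has a median of +3.8 kcal/mol for that change, with eight of ten from +2.6 kcal/mol to +4.9 kcal/mol: this step lies at the upper edge of that span. For a next step of this class computed alike, add the class's median to its barrier at B3LYP-D3(BJ)/def2-SVP and allow 1.2 kcal/mol either way for the barrier at ωB97M-V/def2-TZVP: in the class itself that held for eight of ten or more of the steps. If nothing is added, this step's barrier at B3LYP-D3(BJ)/def2-SVP is 4.9 kcal/mol off the one at ωB97M-V/def2-TZVP; once the median is added the distance is 1.1 kcal/mol (the sum: 5.8 kcal/mol): within the allowance. This step belongs to the 39 steps counted.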